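Drawn with its labels, the step is `C/[N+:8]([O-:3])=[CH:1]/C#N.[CH2:5]=[S:9]>>C[N:8]1[O:3][CH2:5][S:9][C@H:1]1C#N`.

The step drawn here, read from left to right, is a 1,3-dipolar cycloaddition of a nitrone to a thiocarbonyl group.

What sits at the reacting atoms? On the left stands the nitrone: C1 carries one hydrogen and a cyano group and is double-bonded to N8. N8 carries a methyl group and O3, with a formal plus charge on N8 and a formal minus charge on O3. The other molecule is thioformaldehyde, whose methylene carbon C5 is double-bonded to S9.

Which bonds change? C1-S9 forms, and O3-C5 forms. C1-N8 drops to a single bond, and S9-C5 drops to a single bond.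

What stands on the right? One molecule, a ring of five atoms in the order N8, O3, C5, S9, C1, free of formal charges. C1, bound to a hydrogen, the cyano carbon, N8 and S9, is a stereocentre, drawn with one configuration.

A reaction energy is the difference between the separate, relaxed molecules of the two sides; the energies are electronic, in the gas phase; one set of geometries, optimised at B3LYP-D3(BJ)/def2-SVP, serves both levels.

The reaction energy of this step is -27.1 kcal/mol at B3LYP-D3(BJ)/def2-SVP, -22.9 kcal/mol at B3LYP-D3(BJ)/def2-TZVP; that is a shift of +4.2 kcal/mol.

Over 40 counted steps of this class, the shift has a median of +5.3 kcal/mol, eight of ten from +4.3 kcal/mol to +7.0 kcal/mol; this step, one of those counted, lies under that span.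

As to a further step of the class, the reaction energy at B3LYP-D3(BJ)/def2-TZVP is estimated as the one at B3LYP-D3(BJ)/def2-SVP plus 5.3 kcal/mol, with a margin of 1.7 kcal/mol, as far as that span reaches from the median; the margin tells how well the one level can stand in for the other in this class, not how accurate either is.

For this step the rule yields -27.1 kcal/mol plus 5.3 kcal/mol, that is -21.8 kcal/mol, where B3LYP-D3(BJ)/def2-TZVP gives -22.9 kcal/mol, a gap of 1.1 kcal/mol, inside the margin; a step beyond the span's end nearer the median can still lie inside the margin, which is the span's longer side.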